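Notes to self on the rearrangement `O=[CH:1][O:3][C:9]#[N:7]>>O=[CH:1][N:7]=[C:9]=[O:3]`. Start with what the drawing of `O=[CH:1][O:3][C:9]#[N:7]` shows. C1 is the formyl carbon: it carries one hydrogen, a double-bonded oxygen that keeps out of the reaction, and the single-bonded O3. O3 is the bridge between C1 and C9. C9 is the cyano carbon, triple-bonded to the terminal N7. In `O=[CH:1][N:7]=[C:9]=[O:3]` the formyl group sits on N7, and O3 is the terminal atom of the cumulated chain.

Reading the bonds off the two drawings: C1-N7 forms and C1-O3 breaks. O3-C9 rises to a double bond, and C9-N7 drops to a double bond. So the formyl group hands itself from one end of the O3, C9, N7 unit to the other end. At the saddle point the reacting atoms C1, O3, C9 and N7 form a ring of four atoms.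

The saddle point and the minima on both sides were optimised at B3LYP-D3(BJ)/def2-SVP; every other level is a single point on those geometries. Questions to keep open while reading on. How high is the barrier for closing that four-atom ring at the geometry's own level? What does the same functional give when the dispersion term is left out? What does ωB97M-V/def2-TZVP give?

Convention for these notes: what follows is electronic energy at B3LYP-D3(BJ)/def2-SVP in the gas phase wherever nothing else is named, with each barrier counted from the minimum at the reactant end of the path.

Barriers, taken level by level. For the geometry's own level the calculation finds a barrier in electronic energy above the minimum at the reactant end of the path at B3LYP-D3(BJ)/def2-SVP in the gas phase that comes to 40.6 kcal/mol. The single points with the dispersion term removed yield a barrier in electronic energy above the minimum at the reactant end of the path at B3LYP/def2-SVP//B3LYP-D3(BJ)/def2-SVP in the gas phase that comes to 41.1 kcal/mol. The remaining level comes out with a barrier in electronic energy above the minimum at the reactant end of the path at ωB97M-V/def2-TZVP//B3LYP-D3(BJ)/def2-SVP in the gas phase that comes to 38.4 kcal/mol.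

Reaction energies, in the same order of levels. The formyl shift has a reaction energy of -30.3 kcal/mol in electronic energy between the minima at the two ends of the path at B3LYP-D3(BJ)/def2-SVP in the gas phase. Next stands a reaction energy of -30.3 kcal/mol in electronic energy between the minima at the two ends of the path at B3LYP/def2-SVP//B3LYP-D3(BJ)/def2-SVP in the gas phase. The third entry is a reaction energy of -26.0 kcal/mol in electronic energy between the minima at the two ends of the path at ωB97M-V/def2-TZVP//B3LYP-D3(BJ)/def2-SVP in the gas phase.

Now the shifts against the geometry's own level. On the dispersion term: at B3LYP-D3(BJ)/def2-SVP, in electronic energy, the D3(BJ) dispersion term moves the barrier, counted from the minimum at the reactant end of the path, by 0.6 kcal/mol, which counts as about the same. For the other level, going from B3LYP-D3(BJ)/def2-SVP to ωB97M-V/def2-TZVP//B3LYP-D3(BJ)/def2-SVP, in electronic energy in the gas phase, lowers the barrier, counted from the minimum at the reactant end of the path, by 2.2 kcal/mol.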